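`[CH:7]#[N+:1][S-:2].C[C:4](C)=[CH:8]c1ccoc1`

Which bonds have to be made and which broken among C7, C4, S2 and C8? You read that off the labels of the step: `[CH:7]#[N+:1][S-:2].C[C:4](C)=[CH:8]c1ccoc1>>C[C:4]1(C)[CH:7]=[N:1][S:2][C@H:8]1c1ccoc1`. The step drawn here, read from left to right, is a 1,3-dipolar cycloaddition of a nitrile sulfide to an alkene.

What do you have on the left? `[CH:7]#[N+:1][S-:2]` is the nitrile sulfide, a chain of three atoms with C7 at one end, S2 at the other and N1 in the middle. N1 bears a formal plus charge and S2 a formal minus charge, and C7 carries one hydrogen. `C[C:4](C)=[CH:8]c1ccoc1` is the alkene, with its double bond between C4 and C8. C4 carries two methyl groups; C8 carries one hydrogen and a furan ring.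

On the right stands one molecule, `C[C:4]1(C)[CH:7]=[N:1][S:2][C@H:8]1c1ccoc1`. What is new in it? C7-C4 forms, joining the hydrogen-bearing end of the chain to the carbon with the two methyl groups. S2-C8 forms, joining the sulfur end to the carbon with the furan ring. These two new bonds close a five-membered ring of C4, C7, N1, S2 and C8.

And what is gone? No atom leaves either molecule. C4-C8 drops to a single bond, and C7-N1, drawn triple on the left, is drawn double on the right. Both formal charges are gone as well. C8 is a stereocentre in the product, drawn as one configuration.

The level is B3LYP-D3(BJ)/def2-SVP in the gas phase, for geometries and harmonic frequencies too; both reaction energies are differences between the separate, relaxed molecules of the two sides, product side less reactant side; in this class two molecules become one. A correction of +4.5 kcal/mol leads from this step's reaction energy of -42.5 kcal/mol in electronic energy to -38.0 kcal/mol with zero-point energy. The correction is a change in zero-point energy, the energy that every vibration keeps even at absolute zero: where two molecules join, part of their translation and rotation turns into new vibrations, which add to the product side's zero-point energy. Over all 22,029 computed steps in which two molecules become one, whatever their class, none larger than 28 non-hydrogen atoms, the corrections have their median at +4.5 kcal/mol; +3.4 kcal/mol to +5.6 kcal/mol holds four in five; a step of an unknown class can go by this: add 4.5 kcal/mol to its electronic reaction energy, give or take 1.1 kcal/mol. That count is mostly of cycloadditions, though, and a whole class of any kind can lie outside its margin. The 792 steps counted for this class have their median correction at +3.8 kcal/mol, and four in five of the corrections lie between +3.3 kcal/mol and +4.6 kcal/mol; this step's own correction lies inside that range. The class's rule gives a further step's reaction energy with zero-point energy as its electronic reaction energy plus 3.8 kcal/mol, give or take 0.8 kcal/mol, that range's farthest reach from its median; what the margin covers is the correction's spread, not the error of a reaction energy. On this step the rule by the count of molecules gives -38.0 kcal/mol, which is the computed value to the tenth. With the class known, -42.5 kcal/mol plus 3.8 kcal/mol comes to -38.7 kcal/mol, which leaves 0.7 kcal/mol to the computed -38.0 kcal/mol, inside the class's margin of 0.8 kcal/mol; on this step the rule by the count of molecules is the closer of the two. This step's electronic reaction energy is better taken from ωB97M-V/def2-TZVP, which on the same geometries gives -51.0 kcal/mol.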